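`CC/[N:6]=[C:4](\C)[O:9][C:7](=O)C#N>>CC[N:6]([C:4](C)=[O:9])[C:7](=O)C#N`

`CC/[N:6]=[C:4](\C)[O:9][C:7](=O)C(F)F>>CC[N:6]([C:4](C)=[O:9])[C:7](=O)C(F)F`

Each of the two reactions drawn here, read from left to right, is a Mumm rearrangement.

The cyano member and the difluoromethyl member share one framework and one reacting core. In each reactant, C4 carries a methyl group and stands between two heteroatoms: it is double-bonded to N6, which bears an ethyl group, and single-bonded to O9. O9 is bonded in turn to C7, a carbonyl carbon, and the molecule is an open chain with no ring in it. In both reactions N6-C7 forms and O9-C7 breaks. In the same step C4-O9 rises to a double bond and C4-N6 drops to a single bond. The one group that is changed stands on C7, the atom at which one bond forms and another breaks: C7 bears a cyano group in the cyano member and a difluoromethyl group in the difluoromethyl member. This group is bonded directly to a reacting atom, and no bond inside it changes. Each product is an imide, in which N6 carries the ethyl group, the acetyl unit built on C4 and O9, and the acyl unit built on C7.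

Two barriers that lie 1.0 kcal/mol or less apart count as too close to call; the zero of both barriers is the reactant at its lowest located minimum; the geometries come from the gas phase for both media; all barriers here are electronic energies from one level, B3LYP-D3(BJ)/def2-SVP.

In the gas phase the calculation gives 16.0 kcal/mol for the cyano member and 11.4 kcal/mol for the difluoromethyl member, a gap of 4.6 kcal/mol with the difluoromethyl member as the lower.

In a conductor-like polarizable continuum model of acetonitrile one finds a barrier of 12.6 kcal/mol for the cyano member and of 9.1 kcal/mol for the difluoromethyl member; the gap is 3.5 kcal/mol, and the lower barrier is the difluoromethyl member's.

Between the gas phase and the conductor-like model of acetonitrile the two barriers move by -3.4 kcal/mol (the cyano member) and -2.3 kcal/mol (the difluoromethyl member); the gap between the two, counted as the difluoromethyl member's barrier less the cyano member's, changes from -4.6 kcal/mol to -3.5 kcal/mol, by 1.1 kcal/mol.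

Across 141 counted pairs of 117 reactions in this class, the median size of a barrier's move is 0.7 kcal/mol, that of a gap's move 0.5 kcal/mol; 1.1 kcal/mol or less is the move of eight gaps in ten; of the 74 pairs whose gap is called in the gas phase, the order in the conductor-like model of acetonitrile is the same in 55, the reverse in none and too close to call in 19; this pair is among those counted.

When a further pair of the class is taken up, the gap in the gas phase carries over to the conductor-like model of acetonitrile as it is, within 1.1 kcal/mol in eight cases of ten; a single barrier moves further, though by less than twice as much: 0.7 kcal/mol in the median against 0.5 kcal/mol; none of these numbers says how accurate the continuum model is.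

Here the gap moves by 1.1 kcal/mol, which is within the allowance of 1.1 kcal/mol; the order of the two holds, with the difluoromethyl member the lower in the gas phase as in the conductor-like model of acetonitrile.

How often such an estimate holds was counted on some computed cases of the class; for further cases it may hold less often.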